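The bonds to be made and broken are read from the labelled reaction `C[C:1]#[N+:7][CH-:8]/[C:5](C)=[C:3](/C1CCC1)[CH3:2]>>C/[CH:1]=[N:7]/[CH:8]=[C:5](/C)[C:3](C1CCC1)=[CH2:2]`: H2-C1 forms and H2-C2 breaks. As drawn, from left to right, this step is a [1,6] shift of hydrogen from a methyl group, cis to the dipole on the far carbon of the vinyl group, to the nitrile carbon of a C-vinyl nitrile ylide, giving a 2-azatriene. The reactant `C[C:1]#[N+:7][CH-:8]/[C:5](C)=[C:3](\[CH3:2])C1CCC1` carries two formal charges on adjacent atoms, positive on N7 and negative on C8, and is neutral overall. Its nitrile carbon C1 bears a methyl group and no hydrogen, and a triple bond joins it to N7. H2 is one of the three hydrogens of C2, a methyl carbon attached to C3. A cyclobutyl ring of four carbons stands on C3, and a methyl group stands on C5. C2 and C1 are the two ends of a chain of six atoms, running through C3, C5, C8 and N7. The product `[CH2:2]=[C:3](/[C:5](C)=[CH:8]\[N:7]=[CH:1]\C)C1CCC1` is drawn with no formal charge on any atom. There C1 bears the former H2, and its bond to N7 is drawn double. C2 has become a methylene end with two hydrogens. C2-C3 rises to a double bond. C3-C5 drops to a single bond. C5-C8 rises to a double bond. Along the chain of the product, double and single bonds alternate from C1 to C2. Both reaction energies are differences between the reactant and the product, each at its lowest located minimum, product side less reactant side; energies, geometries and harmonic frequencies alike come from B3LYP-D3(BJ)/def2-SVP, gas phase; in this class one molecule becomes another; each species counts as an ideal gas at 1 atm, 298.15 K; what is called the entropy term is minus the temperature times the change of entropy: plus where entropy is lost, minus where it is gained. This step has an electronic reaction energy of -24.0 kcal/mol; in free energy it stands at -21.1 kcal/mol: a correction of +2.9 kcal/mol. The correction splits into +0.3 kcal/mol from zero-point energy and thermal enthalpy and +2.6 kcal/mol from the entropy term. Class aside, over 17,607 computed steps in which one molecule becomes another, none larger than 26 non-hydrogen atoms, the correction has a median of +0.1 kcal/mol, and four in five lie between -1.6 kcal/mol and +3.1 kcal/mol; a step of an unknown class can go by the rule by the count of molecules: its electronic reaction energy alone, with a margin of 3.0 kcal/mol. In this class by itself 166 steps are counted: a median correction of +2.2 kcal/mol, with four in five from +1.3 kcal/mol to +3.2 kcal/mol; the step told here stands inside that range. With the class known, add 2.2 kcal/mol to a further step's electronic reaction energy to get the one in free energy, with a margin of 1.0 kcal/mol (how far that range reaches from its median: at least four in five of the counted steps stay within that margin); what the margin covers is the correction's spread, not the error of a reaction energy. This step by the count of molecules: -24.0 kcal/mol unchanged, against -21.1 kcal/mol from the calculation, a gap of 2.9 kcal/mol, inside the count's margin of 3.0 kcal/mol. The class's rule on this step: -24.0 kcal/mol plus 2.2 kcal/mol gives -21.8 kcal/mol, which lies 0.7 kcal/mol from the computed -21.1 kcal/mol, inside the class's margin of 1.0 kcal/mol; here the class's rule comes nearer.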